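I write the step down: `Fc1cccc([N:1]=[N+:8]=[N-:2])c1.FC(F)(F)C[C:6]#[CH:4]>>Fc1cccc(-[n:1]2[n:8][n:2][cH:4][c:6]2CC(F)(F)F)c1`. Now I read the groups around the reacting atoms. N1 is the azide nitrogen bonded to the benzene ring, and a fluorine stands meta to that nitrogen on the ring. N8 in the middle of the azide carries the positive formal charge, and N2 at its end carries the negative one. On the other partner, C4 is the terminal alkyne carbon and bears a hydrogen. C6 is the inner alkyne carbon and bears a methylene group, and that methylene carries the trifluoromethyl group. Two bonds form: N1-C6 and N2-C4. The product has a ring of five atoms.

The step drawn here, read from left to right, is a 1,3-dipolar cycloaddition of an azide to an alkyne.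

I fix what I have to ask. How high is the barrier of this step? From which starting point do I count it? What becomes of the number when the same geometries go to other methods? Where does the step end up?

I settle the terms now: here the level is ωB97M-V/def2-TZVP//B3LYP-D3(BJ)/def2-SVP in the gas phase, energies are told in electronic energy and a barrier is measured from the separated molecules, save where something else is named. For the saddle point of this step the calculation gives a barrier that comes to 19.5 kcal/mol above the separated molecules, in electronic energy at ωB97M-V/def2-TZVP//B3LYP-D3(BJ)/def2-SVP in the gas phase.

The two partners also form a complex at the reactant end of the path. I treat that minimum as a starting point of its own. The same saddle point now has a barrier that comes to 24.8 kcal/mol above the complex of the two partners, in electronic energy at ωB97M-V/def2-TZVP//B3LYP-D3(BJ)/def2-SVP in the gas phase.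

How far apart do the two zeros lie with the method that made the geometries? Counted from the complex of the two partners the barrier in electronic energy at B3LYP-D3(BJ)/def2-SVP in the gas phase is 6.6 kcal/mol higher than counted from the separated molecules. The depth of the complex is no sharp number here: in a double-zeta basis close partners borrow each other's basis functions, and that lowers both the complex and the transition state by a few kcal/mol against the separated molecules.

I leave the zero there and turn to the method. The geometries stay fixed and only the energy evaluation changes. What does each method give? With the saddle point and the minima on both sides kept as optimised at B3LYP-D3(BJ)/def2-SVP, the barrier in electronic energy above the separated molecules in the gas phase comes to 13.5 kcal/mol at B3LYP-D3(BJ)/def2-SVP, 18.2 kcal/mol at B3LYP/6-31G(d), 22.2 kcal/mol at M06-2X/def2-TZVP and 19.5 kcal/mol at ωB97M-V/def2-TZVP.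

Now I go pair by pair against the geometry's own method. From B3LYP-D3(BJ)/def2-SVP to B3LYP/6-31G(d)//B3LYP-D3(BJ)/def2-SVP the barrier, counted from the separated molecules, rises by 4.7 kcal/mol; both barriers are in electronic energy in the gas phase. The next pair: from B3LYP-D3(BJ)/def2-SVP to M06-2X/def2-TZVP//B3LYP-D3(BJ)/def2-SVP the barrier, counted from the separated molecules, rises by 8.7 kcal/mol; both barriers are in electronic energy in the gas phase.

Now the far end of the path. The step shows a reaction energy of -63.4 kcal/mol between the minima at the two ends of the path, in electronic energy at B3LYP-D3(BJ)/def2-SVP in the gas phase. The path has a reaction energy of -64.6 kcal/mol between the minima at the two ends of the path, in electronic energy at ωB97M-V/def2-TZVP//B3LYP-D3(BJ)/def2-SVP in the gas phase.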